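`O=c1o[cH:6][cH:5][cH:3][cH:2]1.CO[CH:4]=[CH2:8]`

The bonds to make are C2-C4 and C6-C8, and both atom pairs are labelled in the reaction as drawn: `O=c1o[cH:6][cH:5][cH:3][cH:2]1.CO[CH:4]=[CH2:8]>>CO[C@H:4]1[C@@H:2]2C(=O)O[C@@H:6]([CH:5]=[CH:3]2)[CH2:8]1`. As drawn, from left to right, this step is a Diels-Alder reaction of a 2-pyrone with an alkene. On the left stands the pyrone, `O=c1[cH:2][cH:3][cH:5][cH:6]o1`, a ring with an oxygen among its carbons and a carbonyl group on a ring carbon next to that oxygen. Beside it is methyl vinyl ether, `[CH2:8]=[CH:4]OC`, an alkene with a methoxy group on one end. On the right stands one molecule, the bicyclic lactone `CO[C@@H:4]1[CH2:8][C@@H:6]2[CH:5]=[CH:3][C@H:2]1C(=O)O2`. In it, C2 and C6 are the bridgeheads, joined by three bridges of two atoms each: the carbonyl carbon with the lactone oxygen, C3 with C5, and C4 with C8. No bond breaks outright; the other changes lie in the double bonds. C4-C8 drops to a single bond. C2-C3 and C5-C6 each drop to a single bond, and C3-C5 rises to a double bond. On the pyrone, C2 carries the carbonyl carbon and one hydrogen, and C6 carries the ring oxygen and one hydrogen. On the alkene, C4 carries the methoxy group and one hydrogen, and C8 is a methylene end with two hydrogens. One set of geometries, optimised at B3LYP-D3(BJ)/def2-SVP, serves both levels; a reaction energy is the difference between the separate, relaxed molecules of the two sides; the energies are electronic, in the gas phase. This step's reaction energy is -14.6 kcal/mol at B3LYP/def2-SVP and -22.2 kcal/mol at B3LYP-D3(BJ)/def2-SVP, a shift of -7.6 kcal/mol. For this class (317 counted steps), the median shift is -10.4 kcal/mol, with eight of ten between -12.2 kcal/mol and -8.8 kcal/mol; among those counted, this step lies over that span. As to a further step of the class, take 10.4 kcal/mol off its reaction energy at B3LYP/def2-SVP to estimate the one at B3LYP-D3(BJ)/def2-SVP; 1.8 kcal/mol is the margin, that span's farthest reach from its median; that margin is on the change of level alone. Worked on this step, -14.6 kcal/mol less 10.4 kcal/mol makes -25.0 kcal/mol; at B3LYP-D3(BJ)/def2-SVP the calculation gives -22.2 kcal/mol; the two values lie 2.8 kcal/mol apart, outside the margin.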